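`CC(C)C[C:4]#[C:3][CH2:6][S:7][CH:5]=[CH2:8]`

A: C4 carries the isobutyl group and is triply bonded to C3. C3 is joined to the methylene carbon C6, and C6 is joined to the sulfur atom S7. S7 also bears a vinyl group, with C5 on sulfur and C8 as its methylene end.

B: And the change as drawn?

A: The step runs `CC(C)C[C:4]#[C:3][CH2:6][S:7][CH:5]=[CH2:8]>>CC(C)C[C:4]([CH2:8][CH:5]=[S:7])=[C:3]=[CH2:6]`.

B: What does that make it?

A: The step drawn here, read from left to right, is a propargyl Claisen-type [3,3]-sigmatropic rearrangement to an allene.

B: Which bonds change?

A: C8-C4 forms and S7-C6 breaks. C5-S7 and C3-C6 rise to double bonds, C3-C4 drops from a triple to a double bond and C8-C5 drops to a single bond. At the transition state the reacting atoms form a ring of six atoms.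

B: What would one expect from the structures alone?

A: The forecaster reasoned that the long soft bonds of sulfur should make S7-C6 cheap to stretch. It also expected an extra cost, since the alkyne should have to bend toward the allene as C8 approaches C4. For the energy of the whole step, the forecaster judged the change from vinyl sulfide to thioaldehyde only mildly favourable. Turning the alkyne into the allene should be neutral or slightly costly. The forecaster reasoned that the gain would come from trading a carbon-sulfur sigma bond for a carbon-carbon sigma bond. It expected a gently downhill step.

B: How high is the climb?

A: What follows is electronic energy at ωB97M-V/def2-TZVP on geometries from B3LYP-D3(BJ)/def2-SVP in the gas phase, with each barrier counted from the reactant at its lowest located minimum, wherever nothing else is named. The calculation finds a 28.3 kcal/mol barrier at ωB97M-V/def2-TZVP//B3LYP-D3(BJ)/def2-SVP in the gas phase, in electronic energy, above the reactant at its lowest located minimum. The blind forecast of 28.0 kcal/mol for the barrier in electronic energy above the reactant at its lowest located minimum at ωB97M-V/def2-TZVP//B3LYP-D3(BJ)/def2-SVP in the gas phase proved 0.3 kcal/mol too low, which counts as a hit.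

B: Is there a second starting point for that count?

A: The minimum at the reactant end of the path is one, and from it the climb comes to a 28.2 kcal/mol barrier at ωB97M-V/def2-TZVP//B3LYP-D3(BJ)/def2-SVP in the gas phase, in electronic energy, above the minimum at the reactant end of the path.

B: What do other levels give on the same geometries?

A: The barrier in electronic energy above the reactant at its lowest located minimum in the gas phase, always with the saddle point and the minima on both sides as optimised at B3LYP-D3(BJ)/def2-SVP, comes to 22.1 kcal/mol at B3LYP-D3(BJ)/def2-SVP, 27.4 kcal/mol at ωB97X-D/6-311+G(d,p), 27.6 kcal/mol at ωB97X-D/def2-SVP, 28.7 kcal/mol at ωB97X-D/def2-TZVP and 28.3 kcal/mol at ωB97M-V/def2-TZVP.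

B: And as shifts against the level of the geometries?

A: With B3LYP-D3(BJ)/def2-SVP as the reference, ωB97X-D/6-311+G(d,p)//B3LYP-D3(BJ)/def2-SVP gives a barrier, counted from the reactant at its lowest located minimum, that is 5.3 kcal/mol higher, in electronic energy in the gas phase.

B: The other two?

A: With B3LYP-D3(BJ)/def2-SVP as the reference, ωB97X-D/def2-SVP//B3LYP-D3(BJ)/def2-SVP gives a barrier, counted from the reactant at its lowest located minimum, that is 5.5 kcal/mol higher, in electronic energy in the gas phase, and with B3LYP-D3(BJ)/def2-SVP as the reference, ωB97X-D/def2-TZVP//B3LYP-D3(BJ)/def2-SVP gives a barrier, counted from the reactant at its lowest located minimum, that is 6.6 kcal/mol higher, in electronic energy in the gas phase.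

B: What does a continuum around the molecule do?

A: Going from the gas phase to a conductor-like polarizable continuum model of acetonitrile at B3LYP-D3(BJ)/def2-SVP, in electronic energy, moves the barrier, counted from the reactant at its lowest located minimum, by 0.3 kcal/mol: the two values count as about the same, and going from the gas phase to the SMD (solvation model based on density) continuum model of acetonitrile at B3LYP-D3(BJ)/def2-SVP, in electronic energy, moves the barrier, counted from the reactant at its lowest located minimum, by 0.2 kcal/mol: the two values count as about the same.

B: And the second medium?

A: Going from the gas phase to a conductor-like polarizable continuum model of toluene at B3LYP-D3(BJ)/def2-SVP, in electronic energy, moves the barrier, counted from the reactant at its lowest located minimum, by 0.1 kcal/mol: the two values count as about the same, and going from the gas phase to the SMD (solvation model based on density) continuum model of toluene at B3LYP-D3(BJ)/def2-SVP, in electronic energy, moves the barrier, counted from the reactant at its lowest located minimum, by 0.1 kcal/mol: the two values count as about the same.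

B: Where does the step lead?

A: The path ends with a reaction energy of -2.7 kcal/mol at ωB97M-V/def2-TZVP//B3LYP-D3(BJ)/def2-SVP in the gas phase, in electronic energy, between the minima at the two ends of the path. The same path shows a reaction energy of -5.3 kcal/mol at B3LYP-D3(BJ)/def2-SVP in the gas phase, in electronic energy, between the minima at the two ends of the path. The two species have a reaction energy of -3.7 kcal/mol at ωB97M-V/def2-TZVP//B3LYP-D3(BJ)/def2-SVP in the gas phase, in electronic energy, between the reactant and the product, each at its lowest located minimum. The blind forecast of -8.0 kcal/mol for the reaction energy in electronic energy between the reactant and the product, each at its lowest located minimum at ωB97M-V/def2-TZVP//B3LYP-D3(BJ)/def2-SVP in the gas phase proved 4.3 kcal/mol too low.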